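`O=[C:5]1[CH2:1][C@@:8](c2c(F)c(F)c(F)c(F)c2F)(C(F)(F)F)[O:9]1`

Which bonds between C1, C5, C8 and O9 change in `O=[C:5]1[CH2:1][C@@:8](c2c(F)c(F)c(F)c(F)c2F)(C(F)(F)F)[O:9]1>>O=[C:5]=[O:9].Fc1c(F)c(F)c([C:8](C(F)(F)F)=[CH2:1])c(F)c1F`, and how far does the barrier of this step shift from one kind of calculation to another?

Two bonds have to break, C1-C5 and C8-O9, and no new pair of atoms becomes bonded; C1-C8 and O9-C5, each single as drawn in the reactant, each rise to a double bond. As drawn, from left to right, this step is a loss of carbon dioxide from a beta-lactone ([2+2] cycloreversion to an alkene).

Let us take the reactant slowly. It has a ring of four atoms, running C1, C5, O9, C8 and back to C1. C5 is the carbonyl carbon of the lactone: it holds a doubly bonded oxygen outside the ring and is joined to C1 and to the ring oxygen O9. C1 is a methylene group with two hydrogens, bonded to C5 and to C8. C8 bears no hydrogen. Its four bonds go to C1, to O9, to a pentafluorophenyl ring and to a trifluoromethyl group. These four partners are all different, and the drawing gives C8 a fixed configuration. The aryl ring has a fluorine on each of its five free carbons, and neither this ring nor the trifluoromethyl group has a bond on the list of changes.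

In the products the four-membered ring is gone. C1 and C8 now share the double bond of an alkene: C1 is its methylene end, and C8 bears the pentafluorophenyl and trifluoromethyl groups, its configuration lost. C5 departs as carbon dioxide, with double bonds to O9 and to its carbonyl oxygen.

Geometries from B3LYP-D3(BJ)/def2-SVP; on them electronic energies in the gas phase, barriers from the reactant at its lowest located minimum. This step's barrier is 50.2 kcal/mol at M06-2X/def2-TZVP and 49.9 kcal/mol at ωB97M-V/def2-TZVP: it moves by -0.3 kcal/mol. Its class, 166 steps computed alike, has a median of -0.6 kcal/mol for that change, with eight of ten from -1.2 kcal/mol to 0.0 kcal/mol: this step lies inside that span. In eight of ten or more of these steps the class's median, added to the barrier at M06-2X/def2-TZVP, gave the barrier at ωB97M-V/def2-TZVP to within 0.6 kcal/mol: on a next step of the class computed alike allow for that much. For this step too the sum came within the allowance: 49.6 kcal/mol, 0.3 kcal/mol from its barrier at ωB97M-V/def2-TZVP.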